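`C[C:5]1=[CH:2][C@@H:7](C)[S:8](=O)(=O)[CH2:1]1`

Look at the bonds that have to be made and broken, at C7-S8 and C1-S8 and at the carbon-carbon bonds beside them, in the labelled reaction: `C[C:5]1=[CH:2][C@@H:7](C)[S:8](=O)(=O)[CH2:1]1>>C[C:5](/[CH:2]=[CH:7]/C)=[CH2:1].O=[S:8]=O`. The step drawn here, read from left to right, is a cheletropic loss of sulfur dioxide from a 3-sulfolene to a diene.

What is the starting molecule? It is `C[C:5]1=[CH:2][C@@H:7](C)[S:8](=O)(=O)[CH2:1]1`, a five-membered ring, and you can walk round it: S8, C1, C5, C2, C7, and back to S8. S8 is the ring sulfur, with two oxygens doubly bonded to it, and it is bonded to two ring carbons, C1 and C7. C1 is a methylene carbon with two hydrogens. C5 carries a methyl group and has a double bond to C2, and C2 carries one hydrogen. C7 carries a methyl group and one hydrogen; it is a stereocentre, drawn with a definite configuration. What sits at the two carbons bonded to sulfur, then? At C1 two hydrogens, at C7 one hydrogen and one methyl group, so the two ends differ.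

Which bonds change? Two bonds break, C7-S8 and C1-S8, and no bond forms between atoms that were apart. The other three changes lie in the carbon chain: C7-C2 rises to a double bond, C5-C1 rises to a double bond, and C2-C5 drops to a single bond. What do you have at the end? Two molecules. One is `[CH2:1]=[C:5](C)/[CH:2]=[CH:7]/C`, an open chain with its two new double bonds joined through C2-C5; the C2-C7 double bond is drawn trans, C1 is now a terminal methylene, and C7 is no longer a stereocentre. The other is `O=[S:8]=O`, S8 with its two oxygens and no bond to carbon.

Counted from the reactant at its lowest located minimum; in this class one molecule passes through the saddle point; all at B3LYP-D3(BJ)/def2-SVP in the gas phase, the geometries and harmonic frequencies too. The energy that vibrations keep at absolute zero, the zero-point energy, differs between starting point and saddle point: that difference is added. The barrier goes from 19.8 kcal/mol in electronic energy to 17.7 kcal/mol with zero-point energy: by -2.1 kcal/mol. 488 reactions counted for the class: a median correction of -2.0 kcal/mol, four in five between -2.2 kcal/mol and -1.7 kcal/mol. A margin of 0.3 kcal/mol around the electronic barrier less 2.0 kcal/mol took in at least four in five of these reactions: keep it for a further reaction. What the median correction gives here, 17.8 kcal/mol, misses the computed 17.7 kcal/mol by 0.1 kcal/mol: inside the margin. B3LYP-D3(BJ)/def2-SVP puts this step's electronic barrier too low: on the same geometries ωB97M-V/def2-TZVP gives 33.1 kcal/mol.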